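Which bonds change in the step `C[O:6][C:9](C)(C)[CH2:2][O:4]N>>C[O:6][CH2:2][C:9](C)(C)[O:4]N`, and how high is its barrier? The bonds change in a ring of four reacting atoms at the saddle point: C9, O6, C2 and O4. A class here gathers steps in which the same bonds change; in this step two carbon-oxygen bonds form and two carbon-oxygen bonds break; its fellow members are steps that start from one molecule, from two public data sets, recomputed here. Membership goes by the changing bonds and by which of them share an atom, not by what else the molecule bears; the largest member has 9 non-hydrogen atoms. The reactant is a single open-chain molecule with no formal charge. Its backbone is a pair of carbon atoms, C9 and C2, joined by a single bond. C9 carries four non-hydrogen neighbours: C2, O6 and two methyl groups. O6 is an ether oxygen, bonded to C9 and to a methyl group of its own. C2 is a methylene carbon with two hydrogens, and its other neighbour beyond C9 is O4. O4 links C2 to a nitrogen atom that bears two hydrogens, an amino end. Between reactant and product C9-O6 breaks and C2-O4 breaks, while C9-O4 forms and C2-O6 forms, all in the same step. The product is an isomer of the reactant, and what is new in it are these two bonds: C9 now bears O4 with its amino end as well as the two methyl groups, and the methylene carbon C2 now bears O6 with its methyl group. One level throughout, B3LYP-D3(BJ)/def2-SVP, gas phase, geometries and harmonic frequencies included; in this class one molecule passes through the saddle point; each barrier is taken from the minimum at the reactant end of the path. To the electronic barrier is added the change in zero-point energy, the energy that a molecule's vibrations keep even at absolute zero. This step has an electronic barrier of 74.0 kcal/mol; with zero-point energy it stands at 70.3 kcal/mol: a correction of -3.7 kcal/mol. Over 127 counted steps of the class: a median correction of -3.4 kcal/mol, -4.2 kcal/mol to -2.8 kcal/mol for four in five; this step's correction lies inside that range. On a further step of the class take 3.4 kcal/mol off the electronic barrier and keep a margin of 0.8 kcal/mol: that held in at least four of five counted steps. Checked on this step itself: 70.6 kcal/mol from the rule, 70.3 kcal/mol from the calculation, a distance of 0.3 kcal/mol, inside the margin.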